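Drawn out, the step is `C[C:10](=[O:7])[CH:6]=[C:1]=[O:3].CC[C:8]#[CH:2]>>CC[c:8]1[c:1](=[O:3])[cH:6][c:10](C)[o:7][cH:2]1`. The step drawn here, read from left to right, is a [4+2] cycloaddition of an alpha-oxoketene with an alkyne to a 4H-pyran-4-one. In `C[C:10](=[O:7])[CH:6]=[C:1]=[O:3]` a methyl group sits on C10, and C10 carries O7 as a ketone oxygen. C10 is joined to C6, a carbon bearing one hydrogen. C6 is double-bonded to C1, the central carbon of the ketene, and C1 carries O3. That gives four atoms in a row, O7, C10, C6 and C1, with O7 at one end and C1 at the other. In `[CH:2]#[C:8]CC` the two alkyne carbons are C8 and C2. C8 bears an ethyl group. C2 is the terminal carbon and bears one hydrogen. Two bonds form, and none breaks. O7-C2 joins the ketone oxygen to the terminal alkyne carbon. C1-C8 joins the ketene carbon to the alkyne carbon that bears the ethyl group. The drawing therefore places the ethyl-bearing carbon next to C1 and the hydrogen-bearing carbon next to O7. Along the row of four atoms, the bonds shift as well: O7-C10 drops to a single bond, C10-C6 rises to a double bond, and C6-C1 drops to a single bond. C2-C8, a triple bond in the alkyne, is drawn as a double bond in the product. New in `CC[c:8]1[cH:2][o:7][c:10](C)[cH:6][c:1]1=[O:3]` is a six-membered ring that holds O7 as its one oxygen, with O3 on C1 as the ring's ketone oxygen and the ethyl group on the ring carbon beside it. Geometries from B3LYP-D3(BJ)/def2-SVP; on them electronic energies in the gas phase, barriers from the separated molecules. +4.1 kcal/mol: by so much this step's barrier moves from B3LYP-D3(BJ)/def2-SVP, 15.5 kcal/mol, to B3LYP-D3(BJ)/def2-TZVP, 19.6 kcal/mol. Over 127 steps of the class, computed alike, that change has a median of +3.4 kcal/mol; its middle eight tenths run from +2.9 kcal/mol to +4.1 kcal/mol: this step lies at the upper edge of that span. For a next step of this class computed alike: add the class's median to the barrier at B3LYP-D3(BJ)/def2-SVP and allow for 0.7 kcal/mol: in eight of ten or more of these steps the sum lay that near the barrier at B3LYP-D3(BJ)/def2-TZVP. For this step too the sum came within the allowance: 18.9 kcal/mol, 0.7 kcal/mol from its barrier at B3LYP-D3(BJ)/def2-TZVP; taken as it is, the barrier at B3LYP-D3(BJ)/def2-SVP misses that at B3LYP-D3(BJ)/def2-TZVP by 4.1 kcal/mol; this step is itself among the 127 steps counted.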